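The step to read is `O=S(=O)(c1ccccc1)[CH:5]=[N+:6]=[N-:9].C/[CH:1]=[CH:2]\C=O>>C[C@@H:1]1[C@H:5](S(=O)(=O)c2ccccc2)[N:6]=[N:9][C@@H:2]1C=O`. In the diazo compound, C5 bears one hydrogen and a sulfonyl group that carries a phenyl ring, and C5 is joined to N6, which is joined in turn to the end atom N9. In the alkene, C1 bears a methyl group and C2 bears the aldehyde group. C5-C1 forms and N9-C2 forms. As drawn, C5-N6 drops to a single bond and C1-C2 drops to a single bond. The product is a five-membered ring of C1, C5, N6, N9 and C2, with the nitrogen atoms N6 and N9 side by side. The step drawn here, read from left to right, is a 1,3-dipolar cycloaddition of a diazo compound to an alkene.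

At the saddle point the reacting atoms form a ring of five atoms. This saddle point is s-cis: the non-reacting carbonyl group on C2 has its oxygen on the same side of its bond to C2 as the double bond C1-C2. The saddle point and the minima on both sides were optimised at B3LYP-D3(BJ)/def2-SVP, and each further level is a single point on those geometries. How high is the barrier at each level, and how far apart do the numbers lie? What reaction energy belongs to each level?

The level is B3LYP-D3(BJ)/def2-SVP in the gas phase and the energies are given in electronic energy, unless something else is named; a barrier is counted from the separated molecules. The opening shift is one of basis set alone. Set against B3LYP-D3(BJ)/def2-SVP, B3LYP-D3(BJ)/6-31G(d)//B3LYP-D3(BJ)/def2-SVP moves the barrier, counted from the separated molecules, by 0.9 kcal/mol, which counts as about the same, both in electronic energy in the gas phase. Two levels leave out the dispersion term. Set against B3LYP-D3(BJ)/def2-SVP, B3LYP/def2-SVP//B3LYP-D3(BJ)/def2-SVP raises the barrier, counted from the separated molecules, by 13.1 kcal/mol, both in electronic energy in the gas phase. Set against B3LYP-D3(BJ)/def2-SVP, B3LYP/6-31G(d)//B3LYP-D3(BJ)/def2-SVP raises the barrier, counted from the separated molecules, by 12.3 kcal/mol, both in electronic energy in the gas phase. Then come the two levels that pair another functional with another basis set. Set against B3LYP-D3(BJ)/def2-SVP, PBE0-D3(BJ)/def2-TZVP//B3LYP-D3(BJ)/def2-SVP raises the barrier, counted from the separated molecules, by 4.8 kcal/mol, both in electronic energy in the gas phase. Set against B3LYP-D3(BJ)/def2-SVP, ωB97M-V/def2-TZVP//B3LYP-D3(BJ)/def2-SVP raises the barrier, counted from the separated molecules, by 7.5 kcal/mol, both in electronic energy in the gas phase.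

Now the barriers themselves, in the same sequence of levels. The starting point is an 8.5 kcal/mol barrier in electronic energy above the separated molecules at B3LYP-D3(BJ)/def2-SVP in the gas phase. The change of basis set brings a 7.6 kcal/mol barrier in electronic energy above the separated molecules at B3LYP-D3(BJ)/6-31G(d)//B3LYP-D3(BJ)/def2-SVP in the gas phase. The next two are a 21.6 kcal/mol barrier in electronic energy above the separated molecules at B3LYP/def2-SVP//B3LYP-D3(BJ)/def2-SVP in the gas phase and a 20.8 kcal/mol barrier in electronic energy above the separated molecules at B3LYP/6-31G(d)//B3LYP-D3(BJ)/def2-SVP in the gas phase. The sequence closes with a 13.3 kcal/mol barrier in electronic energy above the separated molecules at PBE0-D3(BJ)/def2-TZVP//B3LYP-D3(BJ)/def2-SVP in the gas phase and a 16.0 kcal/mol barrier in electronic energy above the separated molecules at ωB97M-V/def2-TZVP//B3LYP-D3(BJ)/def2-SVP in the gas phase.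

Now the reaction energies, again in that sequence. For the closure of the ring, the calculation gives a -32.2 kcal/mol reaction energy in electronic energy between the separate, relaxed molecules of the two sides at B3LYP-D3(BJ)/def2-SVP in the gas phase. Next stands a -33.5 kcal/mol reaction energy in electronic energy between the separate, relaxed molecules of the two sides at B3LYP-D3(BJ)/6-31G(d)//B3LYP-D3(BJ)/def2-SVP in the gas phase. The following pair is a -21.4 kcal/mol reaction energy in electronic energy between the separate, relaxed molecules of the two sides at B3LYP/def2-SVP//B3LYP-D3(BJ)/def2-SVP in the gas phase and a -22.7 kcal/mol reaction energy in electronic energy between the separate, relaxed molecules of the two sides at B3LYP/6-31G(d)//B3LYP-D3(BJ)/def2-SVP in the gas phase. The last pair is a -32.8 kcal/mol reaction energy in electronic energy between the separate, relaxed molecules of the two sides at PBE0-D3(BJ)/def2-TZVP//B3LYP-D3(BJ)/def2-SVP in the gas phase and a -34.7 kcal/mol reaction energy in electronic energy between the separate, relaxed molecules of the two sides at ωB97M-V/def2-TZVP//B3LYP-D3(BJ)/def2-SVP in the gas phase.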